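`[CH:7]#[N+:5][S-:9].C[CH:3]=[CH2:8]>>C[C@@H:3]1[S:9][N:5]=[CH:7][CH2:8]1`

`[CH:7]#[N+:5][S-:9].CO[CH:3]=[CH2:8]>>CO[C@H:3]1[S:9][N:5]=[CH:7][CH2:8]1`

Taken from left to right as drawn, the one reaction is a 1,3-dipolar cycloaddition of a nitrile sulfide to an alkene and so is the other.

Both reactions start from one and the same nitrile sulfide: C7 triple-bonded to N5, N5 bonded to S9, a formal positive charge on N5 and a formal negative charge on S9. Its partner on the left-hand side is an alkene, with C3 double-bonded to the methylene end C8. The right-hand side of each member is one neutral molecule, a five-membered ring. Its ring atoms, in order, are C3, S9, N5, C7 and C8. Two bonds form, C7-C8 and S9-C3. C8-C3 drops to a single bond, and C7-N5 is a double bond on the right-hand side. The one changed group stands on C3: a methyl group in the methyl member, a methoxy group, joined through its oxygen, in the methoxy member. It sits directly on an atom whose bonds change, the alkene carbon on the left-hand side and the ring carbon bonded to S9 on the right-hand side.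

Reaction energies are ranked with their signs, the more negative being the lower, and not ranked at 1.0 kcal/mol or less apart; the four numbers rest on the structures optimised at B3LYP-D3(BJ)/def2-SVP; either member's reaction energy is a difference between the separate, relaxed molecules of the two sides: right-hand side less left-hand side; the four reaction energies are electronic energies, computed for the gas phase.

The methyl member has a reaction energy of -47.4 kcal/mol at B3LYP-D3(BJ)/def2-SVP, the methoxy member one of -44.8 kcal/mol; the methyl member's reaction energy is the lower of the two, by 2.6 kcal/mol.

Taken at B3LYP-D3(BJ)/def2-TZVP, the reaction energy is -44.9 kcal/mol in the methyl member's case and -42.9 kcal/mol in the methoxy member's, so that the methyl member lies 2.0 kcal/mol lower.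

The methoxy member's reaction energy less the methyl member's equals the energy of an exchange on paper, in which the methoxy member's reaction runs forwards and the methyl member's backwards.

The step from B3LYP-D3(BJ)/def2-SVP to B3LYP-D3(BJ)/def2-TZVP changes the reaction energy of the methyl member by +2.5 kcal/mol and that of the methoxy member by +1.9 kcal/mol: the difference goes from +2.6 kcal/mol to +2.0 kcal/mol, a change of 0.6 kcal/mol.

Within the class (1,131 counted pairs from 621 reactions), a reaction energy shifts by 3.6 kcal/mol in the median, a difference by 0.5 kcal/mol (sizes only); eight in ten differences change by 1.1 kcal/mol at most; a lower member is named at B3LYP-D3(BJ)/def2-SVP in 879 pairs; at B3LYP-D3(BJ)/def2-TZVP that member stays lower in 820, gives way in none, and the call is too close in 59; this pair was itself counted.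

In the case of one more pair from this class, no correction is applied: the difference at B3LYP-D3(BJ)/def2-SVP is taken over at B3LYP-D3(BJ)/def2-TZVP, and eight times out of ten that misses by 1.1 kcal/mol or less; in 820 of the 879 ranked pairs the lower member stays the same; for a single reaction energy the median shift is 3.6 kcal/mol, two times the difference's 0.5 kcal/mol or more; what is measured is the change of level, not the error of either level.

For this pair the rule is off by 0.6 kcal/mol, a miss within the 1.1 kcal/mol that covers eight pairs in ten; the methyl member stays the lower member, at B3LYP-D3(BJ)/def2-SVP and at B3LYP-D3(BJ)/def2-TZVP.

How often such an estimate holds was counted on some computed cases of the class; for further cases it may hold less often.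

With the geometries unchanged, a better level, ωB97M-V/def2-TZVP, gives reaction energies of -54.1 kcal/mol for the methyl member and -52.0 kcal/mol for the methoxy member.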